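`[CH:3]#[N+:2][NH-:1].CN(c1ccccc1)[C:6]#[N:8]`

Which bonds have to change when these two molecules react, and what can be said of the barrier of this step?

Two bonds have to be made, C3-N8 and N1-C6, in `[CH:3]#[N+:2][NH-:1].CN(c1ccccc1)[C:6]#[N:8]>>CN(c1ccccc1)[c:6]1[nH:1][n:2][cH:3][n:8]1`. As drawn, from left to right, this step is a 1,3-dipolar cycloaddition of a nitrile imine to a nitrile. The first molecule, `[CH:3]#[N+:2][NH-:1]`, is a chain of three atoms: C3 carries one hydrogen and is triple-bonded to N2, which bears the formal positive charge, and N2 is joined to N1, which carries one hydrogen and the formal negative charge. The second molecule, `CN([C:6]#[N:8])c1ccccc1`, brings the triple bond between C6 and N8. C6 is bonded to an amine nitrogen that bears a methyl group and a phenyl ring, and N8 is the open end of the cyano group. The product, `CN(c1ccccc1)[c:6]1[n:8][cH:3][n:2][nH:1]1`, has a new ring of five atoms, closed by C3-N8 and N1-C6: N1 and C3 each bear a hydrogen, C6 bears the amine nitrogen, and the formal charges are gone. C3-N2 and N8-C6, each drawn as a triple bond on the left, stand as ring bonds there.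

Geometries from B3LYP-D3(BJ)/def2-SVP; on them electronic energies in the gas phase, barriers from the separated molecules. Between B3LYP-D3(BJ)/def2-SVP and B3LYP-D3(BJ)/def2-TZVP this step's barrier moves by +2.6 kcal/mol: from 6.7 kcal/mol to 9.3 kcal/mol. Over 39 steps of the class, computed alike, that change has a median of +3.6 kcal/mol; its middle eight tenths run from +2.6 kcal/mol to +4.2 kcal/mol: this step lies at the lower edge of that span. A next step of this class computed alike: its barrier at B3LYP-D3(BJ)/def2-SVP plus the class's median, give or take 1.0 kcal/mol, is what to expect at B3LYP-D3(BJ)/def2-TZVP: it held in eight of ten or more of these steps. For this step the sum of 6.7 kcal/mol and the median is 10.3 kcal/mol; the barrier at B3LYP-D3(BJ)/def2-TZVP is 9.3 kcal/mol, 1.0 kcal/mol away, within the allowance; without the median the distance is 2.6 kcal/mol. This step belongs to the 39 steps counted.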